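The step as drawn: `C([C@@H](C[N:6](CC)CCC[CH2:7][Br:5])O)Oc1c(OC)ccc2c1CO[C@H](C)C2=O>>COc1ccc2c(CO[C@@H](C2=O)C)c1OC[C@@H](C[N+:6]1(CCC[CH2:7]1)CC)O.[Br-:5]`.

The forecaster's first thought on seeing these structures was that a neutral molecule would turn into a separated charge pair.

This is a cyclisation in which an amine expels bromide from its own chain.

N6 bears an ethyl group, a four-carbon chain ending at C7 and a side chain with a hydroxyl group. C7 carries Br5. C7-Br5 breaks and N6-C7 forms. The product carries a five-membered ring and a formal positive charge, beside a bromide anion.

How high should the barrier be? The forecaster reasoned that the developing charges would find no support in the gas phase and that this should raise the barrier. The forecaster judged that three things would lower it: a good nucleophile at N6, a good leaving group in bromide and an unhindered C7. The forecaster expected the short chain to keep N6, C7 and Br5 from being collinear, at some cost in energy. The side-chain hydroxyl group might reach over to the departing bromide and stabilise it. The electron-withdrawing effect of the hydroxyl-bearing chain should reduce the nucleophilicity of N6 only modestly. The forecaster reasoned from these points to one estimate of the barrier.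

What should the transition state look like? The forecaster reasoned that the bromide had to leave substantially before the charge was supported. It expected a strongly stretched carbon-bromine bond and a forming nitrogen-carbon bond that would be fairly short.

OrbMol v2 (a neural network potential) yielded both energies and geometries. For the energies, gas-phase electronic energy is meant, counted from the reactant-side minimum.

The balance of the step comes first, with a -0.4 kcal/mol reaction energy from start to end of the path, where the products remain together as an ion pair. The climb comes out as a barrier that comes to 24.2 kcal/mol. The blind guess of 25.0 kcal/mol for the barrier came out 0.8 kcal/mol too high. The path was traced from one initial conformer.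

Now the two changing bonds. The Wiberg bond orders stem from GFN2-xTB. The calculation places a bond order of 0.33 for N6-C7 in the transition state beside a bond order of 0.54 for C7-Br5.

What of the lengths? The bond to the leaving bromide comes up for inspection with C7-Br5 of length 1.95 Å at the start of the path and C7-Br5 measuring 2.50 Å in the transition structure. The forecast of 2.58 Å for C7-Br5 turned out 0.08 Å too long.

The new bond remains. The optimised structures give N6-C7 at 2.05 Å at the transition state, against N6-C7 measuring 1.53 Å at the product end. The blind forecast of 2.08 Å for N6-C7 in the transition structure ended up 0.03 Å too long. The potential imitates ωB97M-V in def2-TZVPD.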